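In this step, `c1ccccc1O[C@:1](OC(C)(C)C)([NH2+:11]Cn1oc(=O)c(-c2ccc(cc2)Br)c1)[O-:3].c1ccc[c:6]([nH:2]1)=[O:10]>>c1(-c2c(on(C[NH:11][C@:1](Oc3ccccc3)(OC(C)(C)C)[OH:3])c2)=O)ccc(cc1)Br.[OH:10][c:6]1cccc[n:2]1`, what happens to the two moving protons, and where do they stand at the saddle point?

The forecaster's first thought on seeing these structures was that the pyridone would give one proton and take another in the same event. Let us read the drawing before going on with that thought. In the substrate, C1 carries four groups: a tert-butoxy oxygen, a phenoxy oxygen, O3 with its formal negative charge, and N11 with its formal positive charge. N11 bears H11 and a methylene group, and that methylene group is joined to the nitrogen of a five-membered ring carrying a bromophenyl group. The pyridone ring has six atoms, with N2 bonded to C6. N2 bears H2, and C6 bears O10. Two bonds form, O3-H2 and H11-O10, and two break, N11-H11 and N2-H2. Each proton therefore has a giving atom and a receiving atom: H2 goes from N2 to O3, and H11 goes from N11 to O10. In the products, both formal charges are gone. What happens here is a proton relay by way of 2-pyridone that turns a zwitterionic tetrahedral adduct into the neutral form.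

What did the forecaster make of the height of this step? The forecaster reasoned that separated charges on nearby atoms would be costly, and that neutralising them should release a good deal of energy. It also expected the ring around the moving protons to be roomy enough for near-linear transfers. The forecaster concluded that the barrier should be very low.

And the geometry? The forecaster judged O3 to be the strongest base present. It expected O3 to pull H2 first, so H2 should sit close to O3 at the saddle. The forecaster thought the proton on N11 would be highly acidic. It expected O10 to be a good acceptor of that proton. The forecaster expected the movement of H11 to lag behind. It reasoned that H11 would stay nearer N11 than O10 in an early transition state. The forecaster expected H11-O10 to be clearly longer than a finished bond.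

Now to the calculated structures. The source of both energies and geometries is the neural network potential OrbMol v2. Gas-phase electronic energy is meant, measured from the reactant-side minimum, where nothing else is named; at the start of the path the molecules lie together as one complex.

The height of the step comes to a 3.7 kcal/mol barrier. The blind guess of 3.0 kcal/mol for the barrier ended up 0.7 kcal/mol too low. For the step as a whole, the computation finds a -6.0 kcal/mol reaction energy between the two end minima, with the products together as one complex. The barrier rests on a single starting conformer.

Turn now to the bonds, with a word on the measure: the bond orders are of Wiberg's kind, taken from GFN2-xTB. Around C1 and C6 the calculation shows C1-O3 with a bond order of 1.25 in the transition structure, N11-C1 with a bond order of 0.79 and O10-C6 with a bond order of 1.33.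

Take H2 now, the proton between N2 and O3. The nitrogen side of H2 shows N2-H2 at 1.04 Å in the path's first minimum and N2-H2 at 1.09 Å at the saddle point. That same bond appears as N2-H2 with a bond order of 0.72. The oxygen side shows an O3-H2 distance of 1.00 Å at the end of the path. The calculated geometry holds O3-H2 with a bond order of 0.17 at the transition state and O3-H2 at 1.50 Å in the transition structure. The forecast of 1.08 Å for O3-H2 came out 0.42 Å too short.

Then to H11, the proton between N11 and O10. Its nitrogen side shows an N11-H11 distance of 1.05 Å in the path's first minimum and N11-H11 at 1.29 Å in the transition structure. That bond appears as N11-H11 with a bond order of 0.44. Its oxygen side shows H11-O10 of length 0.99 Å at the product end. The optimised structure has H11-O10 with a bond order of 0.43 in the transition structure and H11-O10 at 1.21 Å in the transition state. The guess of 1.40 Å for H11-O10 came out 0.19 Å too long. The expectation that H11 would lag behind H2 and stay nearer N11 than O10 did not hold. The potential imitates ωB97M-V in def2-TZVPD. A fit to DFT on related steps lowered the energy of the saddle point by three tenths of a kcal/mol.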